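In `C[C@H]1CN1[CH2:2][C:1]#[N:6]` the methylene carbon C2 carries two substituents besides its hydrogens: the nitrogen of a three-membered ring, which also bears a methyl-substituted ring carbon as neighbour, and the cyano group, attached through its carbon C1. C1 is triply bonded to the terminal nitrogen N6. In the product `[C-:1]#[N+:6][CH2:2]N1C[C@@H]1C` the same diatomic unit is attached the other way round, through N6, which now has a formal positive charge, while C1 is terminal with a formal negative charge. Two bonds change: C2-C1 breaks and C2-N6 forms. The three reacting atoms make up a ring of three at the transition state, and the saturated ring with its methyl group is drawn unchanged on both sides.

The forecaster pictured C2 sliding across a cyano unit that would stay intact and swing round. It reasoned that such a shift should pass through a single triangular bridged structure, that this structure would be a saddle point and no minimum, and that the path should therefore show one smooth stage. The forecaster reasoned that C2 would bridge C1 and N6 almost symmetrically, so that the two bond changes should run together. The forecaster judged that the bridged geometry would lie close to the midpoint, and it guessed a central transition state. For the barrier, the forecaster argued that C2 would become cation-like against an anion-like cyanide fragment. It expected the lone pair of the adjacent ring nitrogen to stabilise the bridged structure, and it expected the climb to be reduced in this way against that of a plain alkyl nitrile.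

Following the path requires two conventions. For the energies, energies are given in electronic energy at B3LYP-D3(BJ)/def2-SVP in the gas phase, unless something else is named, and a barrier is counted from the minimum at the reactant end of the path. For the bonding, bond orders are Wiberg bond orders in the IAO basis and charges are IAO charges. The thing to look at on the reactant side of the summit is how close N6 has come to C2 while C1 is still attached: 26% into the stretch of the path in which the bonds change, the electronic energy at B3LYP-D3(BJ)/def2-SVP in the gas phase stands at 56.1 kcal/mol above the minimum at the reactant end of the path; C2-N6 is 2.04 Å long (bond order 0.22), C2-C1 is 1.68 Å long (0.76). Where does the summit lie? The calculation finds that the transition state comes at 43% of the stretch of the path in which the bonds change. On its position, the blind forecast that the transition state would be central holds: judged by how far the bond changes have come, the transition state is central. The height of the summit is what the calculation gives as a 60.7 kcal/mol barrier in electronic energy above the minimum at the reactant end of the path at B3LYP-D3(BJ)/def2-SVP in the gas phase. A single-point energy on the same geometry gives a 55.9 kcal/mol barrier in electronic energy above the minimum at the reactant end of the path at ωB97M-V/def2-TZVP//B3LYP-D3(BJ)/def2-SVP in the gas phase. On the height, the blind forecast of 35.0 kcal/mol for the barrier in electronic energy above the minimum at the reactant end of the path at B3LYP-D3(BJ)/def2-SVP in the gas phase came out 25.7 kcal/mol too low.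

Beyond the summit the question is where C1 and N6 stand relative to C2 on the product side: 76% into the stretch of the path in which the bonds change, the electronic energy at B3LYP-D3(BJ)/def2-SVP in the gas phase stands at 49.1 kcal/mol above the minimum at the reactant end of the path; C2-N6 is 1.60 Å long (bond order 0.78), C2-C1 is 2.10 Å long (0.17). How far along does each bond reach the midpoint of its own change? According to the calculation, C2-C1 reaches half of its change at 42% of the stretch of the path in which the bonds change, and C2-N6 reaches half of its change at 51% of that stretch. On the sequence, the blind forecast that the two bonds would change together along the path has the numbers leaning against it: they put the breaking of C2-C1 ahead, though not by enough on every measure for a firm call. On the shape of the profile, the forecast that the path would run in one stage holds: the path has a single stage.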